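In `C[N+:6](=[CH2:8])[N-:4]C(=O)C(F)(F)F.c1cc([C:5]#[CH:9])ccn1>>C[N:6]1[CH2:8][C:5](c2ccncc2)=[CH:9][N:4]1C(=O)C(F)(F)F`, the bonds to be made are C8-C5 and N4-C9, and the multiple bonds given up in part are C8-N6 and C5-C9. The step drawn here, read from left to right, is a 1,3-dipolar cycloaddition of an azomethine imine to an alkyne. The left side holds two separate molecules. One is the dipole, a chain of three atoms, C8, N6 and N4. Its central nitrogen, N6, carries a methyl group and the formal positive charge. C8 is a methylene carbon with two hydrogens, joined to N6 by a double bond. N4 carries the formal negative charge and a trifluoroacetyl group, attached through the carbonyl carbon. The other molecule is a pyridine with an ethynyl group on the ring carbon opposite the ring nitrogen. C5 is the alkyne carbon attached to the pyridine ring, and C9, at the open end of the triple bond, bears one hydrogen. The right side holds a single neutral molecule, built on a five-membered ring with two adjacent nitrogens and one carbon-carbon double bond. The atoms of that ring, in order, are N6, C8, C5, C9 and N4. C8-N6 drops to a single bond. C5-C9 drops to a double bond, which lies inside the new ring. Both formal charges are absent from the product as drawn. C5 is now a ring carbon bearing the pyridine ring, and C9 is a ring carbon bonded to N4.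
The comparison is of electronic energies in the gas phase; each reaction energy is taken between the separate, relaxed molecules of the two sides; only the level of the energy changes: the geometries are those of B3LYP-D3(BJ)/def2-SVP. From M06-2X/def2-TZVP to ωB97M-V/def2-TZVP this step's reaction energy goes from -56.6 kcal/mol to -59.1 kcal/mol: a shift of -2.5 kcal/mol. Over 137 counted steps of this class, the shift has a median of -3.2 kcal/mol, eight of ten from -4.0 kcal/mol to -2.5 kcal/mol; this step, one of those counted, lies at the upper end of that span. With a further step of this class in hand, take 3.2 kcal/mol off the value at M06-2X/def2-TZVP, and the result estimates its reaction energy at ωB97M-V/def2-TZVP; the margin is 0.8 kcal/mol (how far the span above reaches from its median); it is the shift's spread that the margin measures: how near either level comes to the true value is another matter. On this step: -56.6 kcal/mol less 3.2 kcal/mol gives -59.8 kcal/mol; the value computed at ωB97M-V/def2-TZVP is -59.1 kcal/mol, 0.7 kcal/mol away, inside the margin.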